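The forecaster thought at once of a closed loop of six atoms when it saw `[H]/[N:7]=[C:3](\N)[C:5]1(C)N[CH:2]1[CH2:4]N` beside `C[C:5](N/[CH:2]=[CH:4]/N)=[C:3](N)[NH2:7]`. Let us put that loop on the board: N7, C3, C5, C2, C4 and H4. As drawn, H4 leaves C4 and ends up on N7, and the ring bond C5-C2 of the three-membered ring breaks. The product carries a double bond between C2 and C4 and another between C3 and C5, while the imine nitrogen has become an amino group.

Now the reasoning toward a barrier. The forecaster reasoned that a bond of a small ring should already be weak and would give way readily. It thought that the lone pair on N7 should make that nitrogen a willing taker of the hydrogen. The amino group on C4 and the ring nitrogen on C2 were expected to support the emerging double bond, and the methyl group on C5 was expected to help the other one a little. Against all this, the forecaster argued that the hydrogen would have a long way to travel across the loop and that the overlap around the loop would be imperfect. Its barrier was expected to lie below that of an ordinary fragmentation of this type.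

For the geometry, the forecaster pictured the hydrogen roughly midway between its two partners. The ring bond should by then be stretched beyond its usual length but should still hold on. Making and breaking were expected to run evenly, so the saddle point should sit in the middle of the path.

We turn to the optimised saddle point, where the reacting atoms form a ring of six atoms, and begin with the hydrogen. On the nitrogen side we find an N7-H4 distance of 1.33 Å at the transition state; the forecast of 1.35 Å for N7-H4 was 0.02 Å too long, which counts as a hit. On the carbon side, H4 starts from a C4-H4 distance of 1.10 Å at the reactant end of the path and the saddle point has a C4-H4 distance of 1.36 Å at the transition state. Next the ring bond, which begins with a C5-C2 distance of 1.50 Å at the reactant end of the path and reaches a C5-C2 distance of 1.95 Å at the transition state. For this bond, the forecast of 2.10 Å for C5-C2 was 0.15 Å too long, which counts as a hit.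

How far has each bond come? A word on terms: by bond order is meant the Wiberg bond order in the IAO basis, by charge the IAO charge, at B3LYP-D3(BJ)/def2-SVP. In the calculation N7-H4 has made 48% of its change in bond order at the transition state, C4-H4 has made 52% of its change in bond order and C5-C2 has made 55% of its change in bond order. The computed structure also has a synchronicity of 0.96 at the transition state. The blind forecast that the transition state would be central holds: the transition state is central.

What remains is the height of the pass. Our convention: what follows is electronic energy at M06-2X/def2-TZVP on geometries from B3LYP-D3(BJ)/def2-SVP in the gas phase wherever nothing else is named, with each barrier counted from the minimum at the reactant end of the path. The climb comes out as a barrier in electronic energy above the minimum at the reactant end of the path at M06-2X/def2-TZVP//B3LYP-D3(BJ)/def2-SVP in the gas phase that comes to 45.4 kcal/mol. As to that height, the blind forecast of 28.0 kcal/mol for the barrier in electronic energy above the minimum at the reactant end of the path at M06-2X/def2-TZVP//B3LYP-D3(BJ)/def2-SVP in the gas phase was 17.4 kcal/mol too low.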